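What is the barrier of the step `CS[C:5]([O:7][CH2:1][C:8](C(F)F)=[CH2:2])=[S:9]>>CS[C:5](=[O:7])[S:9][CH2:2][C:8](C(F)F)=[CH2:1]`, where does it stand among the steps of its class, and what does it say for a next step of that class?

C5 carries three heteroatoms as drawn: the sulfur of a methylthio group, S9 by a double bond, and O7 by a single bond. O7 is joined to the methylene carbon C1, and C1 to C8, which bears the difluoromethyl group and a double bond to the terminal methylene carbon C2. As drawn, from left to right, this step is a concerted [3,3] rearrangement of an O-allylic thiono compound to the S-allylic thiolo compound.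

Across the reactant `[CH2:2]=[C:8]([CH2:1][O:7][C:5](=[S:9])SC)C(F)F`, S9-C2 forms and O7-C1 breaks. C5-O7 rises to a double bond and S9-C5 drops to a single bond. C1-C8 rises to a double bond and C8-C2 drops to a single bond. At the saddle point the reacting atoms form a ring of six atoms, in the boat shape. In the product `[CH2:1]=[C:8]([CH2:2][S:9][C:5](=[O:7])SC)C(F)F`, C2 is a methylene carbon bearing S9, C1 is the terminal carbon of the new double bond, and C5 is a carbonyl carbon between two sulfur atoms.

Barriers from the reactant at its lowest located minimum, in electronic energy, in the gas phase, on geometries optimised at B3LYP-D3(BJ)/def2-SVP. 26.2 kcal/mol at B3LYP/def2-SVP, 24.6 kcal/mol at B3LYP-D3(BJ)/def2-SVP: this step's barrier moves by -1.6 kcal/mol between the two. The 201 steps of its class computed alike show -2.2 kcal/mol in the median for that change, eight of ten between -3.5 kcal/mol and -1.0 kcal/mol: this step lies inside that span. Add the class's median to a barrier at B3LYP/def2-SVP: in eight of ten or more of these steps the sum lay within 1.3 kcal/mol of the barrier at B3LYP-D3(BJ)/def2-SVP; on a next step of the class allow for as much. This step itself: 26.2 kcal/mol at B3LYP/def2-SVP against 24.6 kcal/mol at B3LYP-D3(BJ)/def2-SVP, 1.6 kcal/mol apart; with the median added 24.0 kcal/mol, 0.6 kcal/mol apart: within the allowance. This step belongs to the 201 steps counted.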